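Exam question: for the step `CC(C)OC[CH:6]=[O+:5][BH-:4](C)C>>CC(C)OC[CH2:6][O:5][B:4](C)C`, name the bonds that change, follow the path from the reactant end to the product end, and give the position and height of the transition state.

Answer. On the left, B4 carries H4 and two methyl groups and is joined to O5; B4 bears the formal negative charge and O5 the formal positive charge. O5 is double-bonded to C6. C6 carries one hydrogen of its own and a methylene group, and this methylene group is bonded to the ether oxygen of an isopropoxy group. On the right, `C[B:4](C)[O:5][CH2:6]COC(C)C` shows no formal charges: C6 carries the former H4 beside its own hydrogen, O5 sits between C6 and B4, and B4 has three neighbours, the two methyl groups and O5. Reading the two sides against each other, H4-C6 forms and B4-H4 breaks. C6-O5 drops to a single bond. B4-O5 is drawn single on both sides. The atoms B4, O5 and C6 make a chain, with H4 on one end of it on the left and on the other end on the right. One bond forms and one breaks, and both of them involve H4.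

The step drawn here, read from left to right, is a hydride shift from boron to carbon in the Lewis adduct of a borane and a carbonyl compound.

What remains open is the course of the energy and of the bonds along the path. The level is B3LYP-D3(BJ)/def2-SVP in the gas phase and the energies are given in electronic energy, unless something else is named; a barrier is counted from the minimum at the reactant end of the path. By bond order is meant the Wiberg bond order in the IAO basis, by charge the IAO charge.

The atoms to look at are H4, C6 and B4. At 2% of the stretch of the path in which the bonds change the electronic energy at B3LYP-D3(BJ)/def2-SVP in the gas phase is 10.4 kcal/mol above the minimum at the reactant end of the path, with H4-C6 at 2.13 Å (bond order 0.04), B4-H4 at 1.23 Å (0.88).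

Where does the transition state lie? The transition state lies at 19% of the stretch of the path in which the bonds change. The two forming and breaking bonds have made 13% of their change in bond order at the transition state, on average: by that measure (under 40% early, over 60% late) it is early; where it lies on the way, in per cent of the stretch, is another measure.

How high does it stand? The climb comes out as a barrier in electronic energy above the minimum at the reactant end of the path at B3LYP-D3(BJ)/def2-SVP in the gas phase that comes to 11.0 kcal/mol. Beside it stands a barrier in electronic energy above the minimum at the reactant end of the path at ωB97M-V/def2-TZVP//B3LYP-D3(BJ)/def2-SVP in the gas phase that comes to 10.7 kcal/mol. The path has a single stage.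

What lengths and bond orders do H4-C6 and B4-H4 have further along the stretch? At 52% of the stretch of the path in which the bonds change the electronic energy at B3LYP-D3(BJ)/def2-SVP in the gas phase is 0.5 kcal/mol above the minimum at the reactant end of the path, with H4-C6 at 1.40 Å (bond order 0.46), B4-H4 at 1.40 Å (0.41).

At 52% of that stretch the path is not yet at its end: the energy there lies 47.9 kcal/mol above the minimum at the product end of the path. The calculation gives a reaction energy in electronic energy between the minima at the two ends of the path at B3LYP-D3(BJ)/def2-SVP in the gas phase that comes to -47.4 kcal/mol.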